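`C1C[N+:7]([O-:5])=[CH:6]C1.C1C[C:8](=[O:2])C1`

The ring of atoms in which the bonds change runs through C6, N7, O5, C8 and O2, and the reaction as drawn spans it: `C1C[N+:7]([O-:5])=[CH:6]C1.C1C[C:8](=[O:2])C1>>C1C[N:7]2[O:5][C:8]3(CCC3)[O:2][C@@H:6]2C1`. As drawn, from left to right, this step is a 1,3-dipolar cycloaddition of a nitrone to a carbonyl group. The nitrone `[O-:5][N+:7]1=[CH:6]CCC1` is a five-membered ring of four carbon atoms and one nitrogen atom, with C6 and N7 joined by a double bond and three methylene groups making up the rest. O5 stands outside that ring on N7; the drawing gives N7 a formal positive charge and O5 a formal negative charge. At C6 sits one hydrogen atom. The ketone `[O:2]=[C:8]1CCC1` is cyclobutanone, a four-membered ring of carbon atoms in which C8 carries O2 through a double bond, and C8 bears no hydrogen. The product `C1C[C@H:6]2[O:2][C:8]3(CCC3)[O:5][N:7]2C1` is a single molecule. Two bonds are new in it: C6-O2 forms, and O5-C8 forms. C6-N7 drops to a single bond, O2-C8 drops to a single bond, and the two formal charges are gone. The new five-membered ring shares the C6-N7 bond with the nitrogen ring of the nitrone, which makes the product bicyclic at that edge. C8 is now a spiro centre between the new ring and the four-membered ring, with O2 and O5 both on it. C6 is a stereocentre, drawn in one configuration. Everything here is at B3LYP-D3(BJ)/def2-SVP in the gas phase, the geometries and harmonic frequencies too; the class is one in which two molecules become one; for both reaction energies the reactant side's energy is taken off the product side's: a difference between the separate, relaxed molecules of the two sides; each species counts as an ideal gas at 1 atm, 298.15 K. A correction of +18.0 kcal/mol leads from this step's reaction energy of -16.1 kcal/mol in electronic energy to 1.9 kcal/mol in free energy. By itself the entropy term is +15.1 kcal/mol: of two molecules' translation and rotation only one molecule's is left in the product; the remaining +2.9 kcal/mol of the correction comes from zero-point energy and thermal enthalpy. For the 22,021 computed steps of whatever class in which two molecules become one, the largest with 28 non-hydrogen atoms, the middle one of the corrections is +18.1 kcal/mol; four in five stay between +16.1 kcal/mol and +19.7 kcal/mol; where no class is known, add 18.1 kcal/mol to the electronic reaction energy and keep a margin of 2.0 kcal/mol. The margin is too narrow for some kinds of joining, though, whose correction is only about 15 kcal/mol. In this one class 36 steps are counted: median correction +18.1 kcal/mol, four fifths of them between +17.3 kcal/mol and +18.7 kcal/mol; the step told here stands inside that range. The class's rule gives a further step's reaction energy in free energy as its electronic reaction energy plus 18.1 kcal/mol, give or take 0.8 kcal/mol, that range's farthest reach from its median; what the margin covers is the correction's spread, not the error of a reaction energy. For this step the count of molecules alone leads to 2.0 kcal/mol, the calculation to 1.9 kcal/mol: a gap of 0.1 kcal/mol, inside the count's margin of 2.0 kcal/mol. The class's rule yields -16.1 kcal/mol plus 18.1 kcal/mol, that is 2.0 kcal/mol, and leaves 0.1 kcal/mol to the computed 1.9 kcal/mol: inside the class's margin of 0.8 kcal/mol; the two estimates are equally close. On the same geometries ωB97M-V/def2-TZVP gives this step an electronic reaction energy of -21.1 kcal/mol. In free energy that makes -3.1 kcal/mol, so the sign there depends on the level.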